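`C[C:5]1=[CH:6][CH:2]=[CH:8]C1.FC(F)(F)[CH:4]=[O:9]>>C[C@:5]12C[C@H:8]([CH:2]=[CH:6]1)[C@H:4](C(F)(F)F)[O:9]2` Of the atoms that take part, does the oxygen atom of the aldehyde group show the charge that changes most toward the negative side on the way to the transition state? The ring partner `C[C:5]1=[CH:6][CH:2]=[CH:8]C1` is a five-membered carbocycle with two conjugated double bonds and a methyl group on one end of them; the other partner `FC(F)(F)[CH:4]=[O:9]` is an aldehyde with a trifluoromethyl group on its carbonyl carbon. In the bicyclic ether `C[C@:5]12C[C@H:8]([CH:2]=[CH:6]1)[C@H:4](C(F)(F)F)[O:9]2` two new bonds stand: C8-C4 forms and C5-O9 forms. In the calculation the reactant end of the path is one complex in which the two partners lie side by side.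

Reactant end of the path, transition state, product end: in that order, the labelled atoms' IAO charges, at B3LYP-D3(BJ)/def2-SVP, in e: C8 -0.16, -0.14, -0.12; C2 -0.14, -0.08, -0.14; C6 -0.17, -0.16, -0.16; C5 0.04, 0.16, 0.23; C4 0.21, 0.11, 0.05; O9 -0.34, -0.49, -0.42. O9 is the carbonyl oxygen of the aldehyde, the atom that becomes the ether bridge of the bicycle, and the largest shift toward negative charge among the labelled atoms on the way to the transition state is O9's: 0.15 e. C5 is the ring carbon with the methyl group, the diene terminus that is joined to oxygen in the bicycle, and the largest shift toward positive charge among the labelled atoms on the way to the transition state is C5's: 0.12 e.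

Bond by bond, the Wiberg order (IAO basis, at B3LYP-D3(BJ)/def2-SVP) at the reactant end of the path, the transition state, the product end: C8-C4 0.04, 0.51, 0.94; C5-O9 0.01, 0.24, 0.87; C2-C6 1.14, 1.44, 1.89; C8-C2 1.75, 1.33, 1.01; C6-C5 1.74, 1.43, 0.99; C4-O9 1.92, 1.44, 0.98. The reacting atoms form a ring of six atoms in the endo transition state. C8 is the diene terminus next to the methylene group of the ring, and C4 is the carbonyl carbon next to the trifluoromethyl group; among the bonds that form or break the one furthest along at the transition state is C8-C4, which forms, at 51% of its change in bond order; the one least far along is C5-O9, which forms, at 27%. The Wiberg orders of an atom's own changing bonds, summed at the reactant end of the path, then at the transition state, then at the product end: O9 (C5-O9 and C4-O9): 1.93, 1.68, 1.85, with its lowest value at the transition state; C5 (C5-O9 and C6-C5): 1.75, 1.67, 1.86, with a value at the transition state that is neither its lowest nor its highest by as much as 0.10. For the approach of the trifluoromethyl aldehyde to the methyl-bearing ring the computed result is a barrier of 6.8 kcal/mol in electronic energy above the separated molecules at ωB97M-V/def2-TZVP//B3LYP-D3(BJ)/def2-SVP in the gas phase.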